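Where between reactants and product does the transition state of this step lie? The reaction as drawn is `C[N-:2][N+:3]#[C:8]c1ccc(C#N)cc1.C1C[C:1](=[O:4])C1>>C[N:2]1[N:3]=[C:8](c2ccc(C#N)cc2)[O:4][C:1]12CCC2`. As drawn, from left to right, this step is a 1,3-dipolar cycloaddition of a nitrile imine to a carbonyl group. Partner A is `C[N-:2][N+:3]#[C:8]c1ccc(C#N)cc1`, which bears N2, N3 and C8, and partner B is `[O:4]=[C:1]1CCC1`, which bears C1 and O4. In partner A, N2 carries a methyl group and a formal negative charge, while N3 carries a formal positive charge and is triple-bonded to C8. C8 bears a benzene ring with a cyano group in the para position. Partner B is a ketone with four carbon atoms in its ring. Its carbonyl carbon is C1 and its carbonyl oxygen is O4. Two bonds form, C8-O4 and N2-C1, and they join the partners through N2, N3, C8, O4 and C1. C8-N3 drops to a double bond and O4-C1 drops to a single bond. In the drawn product, C1 belongs to both the new ring and the ring of partner B.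

The bond orders are of Wiberg's kind, in the IAO basis and the charges are IAO charges, at B3LYP-D3(BJ)/def2-SVP. How long are the new bonds at the saddle point, and how far has each come? The optimised structure has C8-O4 at 2.08 Å and N2-C1 at 2.17 Å at the transition state. The drawn bonds then end with a C8-O4 distance of 1.37 Å at the product end of the path and an N2-C1 distance of 1.47 Å. In terms of bond order, the bond order of C8-O4 at the transition state, 0.24, is smaller than that of N2-C1, 0.30. On the scale from reactants to product, C8-O4 has covered 23% of the way to its product bond order at the transition state, and N2-C1 has covered 30% of the way to its product bond order. The two forming bonds have made 27% of their change in bond order on average. The bonds already present in the partners show a bond order of 2.06 for C8-N3, a bond order of 1.59 for O4-C1 and a bond order of 1.37 for N2-N3. This is an early transition state, and along the path the bonds change in one stage.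

Which partner gives up electrons? The frontier orbitals of partner A are the HOMO of partner A at -5.8 eV at B3LYP-D3(BJ)/def2-SVP and the LUMO of partner A at -2.2 eV at B3LYP-D3(BJ)/def2-SVP. Those of partner B are the HOMO of partner B at -6.8 eV at B3LYP-D3(BJ)/def2-SVP and the LUMO of partner B at -0.8 eV at B3LYP-D3(BJ)/def2-SVP. Across the two pairings, the gap from the HOMO of partner B to the LUMO of partner A at B3LYP-D3(BJ)/def2-SVP, 4.6 eV, is smaller than the gap from the HOMO of partner A to the LUMO of partner B at B3LYP-D3(BJ)/def2-SVP, 5.1 eV. In the charges, partner A has given up 0.13 e of charge at the transition state, and partner B has taken up 0.13 e of charge at the transition state. At the atom C8, the calculation has 0.04 e on C8 at the reactant end of the path and 0.17 e on C8 at the transition state. Its new partner O4 carries -0.41 e on O4 at the reactant end of the path and -0.45 e on O4 at the transition state.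

What does it cost to bend each partner into shape, and how high is the climb? Here the level is ωB97M-V/def2-TZVP//B3LYP-D3(BJ)/def2-SVP in the gas phase, energies are told in free energy (harmonic, 1 M) and a barrier is measured from the separated molecules, save where something else is named. For the bending, the electronic distortion energy of partner B at B3LYP-D3(BJ)/def2-SVP in the gas phase, 7.0 kcal/mol, is smaller than that of partner A, 16.1 kcal/mol. The same analysis assigns an electronic interaction energy of -22.5 kcal/mol between the two distorted partners at the transition state at B3LYP-D3(BJ)/def2-SVP in the gas phase. For the climb, the calculation gives a 17.4 kcal/mol barrier at ωB97M-V/def2-TZVP//B3LYP-D3(BJ)/def2-SVP in the gas phase, in free energy (harmonic, 1 M), above the separated molecules. Where does the step end? Its end point in the calculation is a reaction energy of -40.6 kcal/mol at ωB97M-V/def2-TZVP//B3LYP-D3(BJ)/def2-SVP in the gas phase, in free energy (harmonic, 1 M), between the separate, relaxed molecules of the two sides.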